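`CC(C)(C)[CH2:9][C:4](=O)[CH:3]=[N+:6]=[N-:2]>>CC(C)(C)[CH2:9][CH:3]=[C:4]=O.[N:6]#[N:2]`

`O=[C:4]([CH:3]=[N+:6]=[N-:2])[CH2:9]C1OCCO1>>[N:2]#[N:6].O=[C:4]=[CH:3][CH2:9]C1OCCO1`

The two reactions shown share their class: either one, taken from left to right as drawn, is a Wolff rearrangement.

A single group separates the two structures: where the tert-butyl member carries a tert-butyl group, the 1,3-dioxolan-2-yl member carries a 1,3-dioxolan-2-yl group, a five-membered ring with two oxygen atoms. The left-hand side of each reaction is one neutral molecule. Its carbonyl carbon C4 is bonded to the methylene carbon C9 and to C3, and C3 carries the chain of N6 and N2, with a formal positive charge on N6 and a formal negative charge on N2. The right-hand side of each reaction is two molecules: molecular nitrogen, made of N6 and N2, and a ketene in which C3 stands between C9 and C4. The new bond on the right-hand side is C9-C3. C9-C4 and C3-N6 are gone. C4-C3, single on the left-hand side, rises to a double bond, and N6-N2, double on the left-hand side, is triple on the right-hand side. The varied group stands on C9 on both sides, and C9 is one of the atoms whose bonds change.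

For both members the reaction energy is taken between the separate, relaxed molecules of the two sides, right-hand side less left-hand side; a difference of 1.0 kcal/mol or less is too close to call; above that, the lower reaction energy is the more negative or less positive one; the reaction energies compared are electronic ones, for the gas phase; the structures of reactants and products were optimised once, at B3LYP-D3(BJ)/def2-SVP, and both levels use them.

At B3LYP/def2-SVP, -25.3 kcal/mol is computed as the reaction energy of the tert-butyl member, -26.1 kcal/mol as that of the 1,3-dioxolan-2-yl member; the two differ by 0.8 kcal/mol: too close to call.

The tert-butyl member has a reaction energy of -22.1 kcal/mol at B3LYP-D3(BJ)/def2-SVP, the 1,3-dioxolan-2-yl member one of -23.7 kcal/mol: a difference of 1.6 kcal/mol, and the 1,3-dioxolan-2-yl member lies lower.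

Run the 1,3-dioxolan-2-yl member's reaction forwards and the tert-butyl member's backwards, on paper: the energy of that exchange is the 1,3-dioxolan-2-yl member's reaction energy less the tert-butyl member's.

On going from B3LYP/def2-SVP to B3LYP-D3(BJ)/def2-SVP the reaction energy of the tert-butyl member shifts by +3.2 kcal/mol, the one of the 1,3-dioxolan-2-yl member by +2.4 kcal/mol; with its sign, the difference is -0.8 kcal/mol before and -1.6 kcal/mol after the change, 0.8 kcal/mol apart.

The count for this class covers 135 pairs built from 108 reactions: the median sizes are 2.8 kcal/mol for the shift of a reaction energy and 0.5 kcal/mol for the change of a difference; in eight pairs out of ten the change stays at 0.9 kcal/mol or less; for the 73 pairs that can be ranked at B3LYP/def2-SVP, the ranking at B3LYP-D3(BJ)/def2-SVP is the same in 49, reversed in none and too close to call in 24; this pair is one of the pairs counted for the class.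

If a further pair from the class is to be judged, the difference at B3LYP/def2-SVP is kept as the estimate at B3LYP-D3(BJ)/def2-SVP, with 0.9 kcal/mol either way covering eight cases out of ten; in 49 of the 73 ranked pairs the lower member stays the same; single reaction energies are shifted at least twice as much, 2.8 kcal/mol against 0.5 kcal/mol in the median; agreement between the two settings is counted; the accuracy of either level is a separate matter.

In this pair the difference changes by 0.8 kcal/mol, within the rule's 0.9 kcal/mol; at B3LYP/def2-SVP no lower member can be named, while at B3LYP-D3(BJ)/def2-SVP the 1,3-dioxolan-2-yl member lies lower.

How often such an estimate holds was counted on some computed cases of the class; for further cases it may hold less often.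

On the same geometries the more reliable ωB97M-V/def2-TZVP gives reaction energies of -33.5 kcal/mol for the tert-butyl member and -35.3 kcal/mol for the 1,3-dioxolan-2-yl member.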